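Take a look at the drawing with me: `C1CC[N:9](CC1)[C@H](CNC(CN1C(=O)CC[C@@H]1C)=O)C.[CH3:1][Br:2]>>C1[N+:9]([C@@H](C)CNC(=O)CN2[C@@H](C)CCC2=O)(CCCC1)[CH3:1].[Br-:2]`. What sits at the reacting atoms? The substrate carries a saturated six-membered ring that holds one nitrogen. That nitrogen is N9, and its third bond goes to a carbon bearing a methyl group. In the bromomethane, C1 carries three hydrogens and Br2. Now compare the right side: N9 bears four carbons and a formal positive charge, and Br2 stands alone as bromide. You can read the changes straight off the two sides: N9-C1 forms and C1-Br2 breaks. What happens here is a substitution of halide by a tertiary amine.

So what is the barrier? And when you quote "the barrier", which energy do you mean, and where do you put its zero? Let us fix a convention: barriers start from the separated molecules, in gas-phase electronic energy, unless said otherwise. OrbMol v2 (a neural network potential) produced geometries and energies. On that convention, the step faces a 24.1 kcal/mol barrier, in electronic energy, above the isolated molecules. The path was followed from one starting conformer.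

What happens when you change the kind of energy? Here we go straight to free energy with low modes after Grimme. That treatment counts each vibration as something between a plain oscillator and a free rotor, and the softer the vibration, the closer to the rotor. Now look at the effect: free energy (298 K and 1 atm, Grimme's treatment of low modes) instead of electronic energy raises the barrier from the isolated molecules by 13.4 kcal/mol. The same saddle point then carries a 37.5 kcal/mol barrier, in free energy, above the isolated molecules.

Next, move the zero itself. How far apart do the two zeros lie? From the complex of the two partners the electronic barrier is 3.1 kcal/mol higher than from the separated molecules. The step then shows a 27.2 kcal/mol barrier, in electronic energy, above the two partners' complex. In free energy, you get a 30.3 kcal/mol barrier, in free energy, above the two partners' complex. The potential mimics ωB97M-V/def2-TZVPD.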